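Which bonds change in `C/[CH:4]=[N:1]/N.[H]/N=[C:5](/C)[OH:3]>>[H]/N=[C:5](/C)[N:1](N)[CH:4](C)[OH:3]`, how far apart do two kinds of calculation put its barrier, and what do I allow for on a next step of the same kind?

Let us start with the bonds to be made and broken: C5-N1 and O3-C4 are the new bonds, C5-O3 breaks, and C4-N1 drops to a single bond. A class here gathers steps in which the same bonds change; in this step a carbon-nitrogen bond forms, a carbon-oxygen bond forms, a carbon-oxygen bond breaks and a carbon-nitrogen double bond becomes a single bond; its fellow members are steps that start from two molecules, from a public data set, recomputed here. Of a structure only the changing bonds, and which of them have an atom in common, decide on membership; 10 non-hydrogen atoms is the largest member's size.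

Now the two molecules as drawn. The left one is the hydrazone of acetaldehyde: C4 carries a methyl group and one hydrogen and is double-bonded to N1, and N1 carries an amino group. The right one is the imidic acid form of acetamide: C5 carries a methyl group, the hydroxyl oxygen O3, and a double bond to a nitrogen that bears one hydrogen. The hydroxyl group passes from C5 to C4, and N1 takes up its place on C5. At the saddle point the reacting atoms C5, O3, C4 and N1 form a ring of four atoms. New in the product are a hydroxyl group on C4, now a saturated carbon, and an N1 bonded to C4, C5 and the amino group.

Electronic energies in the gas phase, barriers from the separated molecules; both levels on geometries from B3LYP-D3(BJ)/def2-SVP. Between B3LYP-D3(BJ)/def2-SVP and ωB97M-V/def2-TZVP this step's barrier moves by +3.0 kcal/mol: from 59.3 kcal/mol to 62.3 kcal/mol. Eight of ten of the 70 steps of its class computed alike show a move between +2.3 kcal/mol and +7.9 kcal/mol, with a median of +4.3 kcal/mol: this step lies inside that span. What carries over to a next step computed alike is the barrier at B3LYP-D3(BJ)/def2-SVP plus the class's median, with an allowance of 3.6 kcal/mol, as an estimate of the barrier at ωB97M-V/def2-TZVP: eight of ten or more of the counted steps lay inside. Left as it stands, this step's 59.3 kcal/mol at B3LYP-D3(BJ)/def2-SVP lies 3.0 kcal/mol from its barrier at ωB97M-V/def2-TZVP; with the median added the sum reads 63.6 kcal/mol and misses by 1.3 kcal/mol: within the allowance. This step is itself among the 70 steps counted.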